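Student: Which bonds have to be made and broken in the step `[CH:6]#[N+:2][CH2-:5].CC(=O)N(C)[C:7](C)=[CH2:3]>>CC(=O)N(C)[C@@:7]1(C)[CH2:5][N:2]=[CH:6][CH2:3]1`?

Tutor: Two bonds have to be made, C6-C3 and C5-C7. What gives way is multiple-bond character: C3-C7 drops to a single bond, and the carbon-nitrogen triple bond at C6 drops to a double bond. The step drawn here, read from left to right, is a 1,3-dipolar cycloaddition of a nitrile ylide to an alkene.

Take the left side one molecule at a time. The ylide is a chain of three heavy atoms: C6 carries one hydrogen and is triple-bonded to N2, which bears the formal positive charge, and N2 is joined to C5, a methylene end with the formal negative charge. The alkene has a terminal methylene at C3, doubly bonded to C7, and C7 carries a methyl group and an amide nitrogen, which in turn bears a methyl group and an acetyl group. On the right stands one neutral molecule with a five-membered ring, made up of C7, C5, N2, C6 and C3, with N2 as its one nitrogen. C7 is a stereocentre, drawn with one configuration, bearing the methyl group and the amide nitrogen beside its two ring bonds.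

The geometries come from B3LYP-D3(BJ)/def2-SVP and stay the same at both levels; reaction energies are differences between the separate, relaxed molecules of the two sides; the energies are electronic, in the gas phase. For this step the calculation gives a reaction energy of -58.4 kcal/mol at B3LYP/def2-SVP and of -65.7 kcal/mol at B3LYP-D3(BJ)/def2-SVP: the reaction energy shifts by -7.3 kcal/mol. Among the 262 steps counted for this class, the shift has a median of -7.4 kcal/mol, eight of ten from -9.0 kcal/mol to -6.1 kcal/mol; this step, one of those counted, lies inside that span. As to a further step of the class, its reaction energy at B3LYP/def2-SVP less 7.4 kcal/mol stands for the one at B3LYP-D3(BJ)/def2-SVP; the margin is 1.6 kcal/mol (how far the span above reaches from its median); it is the shift's spread that the margin measures: how near either level comes to the true value is another matter. For this step the rule yields -58.4 kcal/mol less 7.4 kcal/mol, that is -65.8 kcal/mol, against -65.7 kcal/mol at B3LYP-D3(BJ)/def2-SVP, 0.1 kcal/mol away, inside the margin. On the same geometries the more reliable ωB97M-V/def2-TZVP gives this step a reaction energy of -72.9 kcal/mol.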